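What does it take to turn the two partners in `Br[C:6]#[N+:5][O-:3].COC(=O)[C:7]1=[CH:4]CCC1=O>>COC(=O)[C@@:7]12C(=O)CC[C@@H:4]1[C:6](Br)=[N:5][O:3]2` into the fused product, and how high is the barrier on the way?

Let us start with the bonds. Two new ones have to form: C6-C4 and O3-C7. None has to break outright, but two others change order as drawn. C6-N5 drops to a double bond, and C4-C7 drops to a single bond.

Now take each partner in turn. In `[O-:3][N+:5]#[C:6]Br` the chain runs from bromine through C6 and N5 to O3, with a formal plus on N5 and a formal minus on O3. The ends of the three-atom unit are C6 and O3, and these are the atoms that take up the new bonds. In `COC(=O)[C:7]1=[CH:4]CCC1=O`, C4 and C7 are the two carbons of the ring double bond. That ring has five members: C7, C4, two methylene groups and a ketone carbon joined back to C7. C7 also bears the ester group, while C4 bears one hydrogen.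

Three atoms of one partner and two of the other now close up. The product `COC(=O)[C@:7]12[O:3][N:5]=[C:6](Br)[C@H:4]1CCC2=O` has a new five-membered ring made of C7, O3, N5, C6 and C4, fused to the old ring along C4-C7, and the formal charges are gone. The labels give the orientation: O3 ends up on C7, the carbon with the ester group and the ketone carbon beside it, and C6 ends up on C4, the carbon with the hydrogen. C6 keeps its bromine. Both new bonds belong to one step, and at the saddle point the reacting atoms form a ring of five atoms, with a neighbouring carbonyl group s-cis to the reacting C4-C7 double bond. That leaves the height of the barrier, a matter for the calculation.

No structure was relaxed in a solvent: each number there rests on single points at the gas-phase geometries and is set against the gas phase; energies are electronic, at B3LYP-D3(BJ)/def2-SVP, the barrier counted from the complex of the two partners; 0.5 kcal/mol or less counts as about the same. For this step the calculation finds a barrier of 9.9 kcal/mol in the gas phase. For acetonitrile, the conductor-like model raises the barrier by 0.4 kcal/mol; SMD raises it by 0.1 kcal/mol: both count as about the same as in the gas phase. For toluene, the conductor-like model raises the barrier by 0.1 kcal/mol; SMD raises it by 0.3 kcal/mol: both count as about the same as in the gas phase. Between the two solvents in the conductor-like model the barrier differs by 0.3 kcal/mol, which counts as about the same. The charges are IAO charges. The labelled atoms are O3, N5 and C6 of the bromine-bearing partner and C4 and C7 of the ring partner; at them C6-C4 and O3-C7 form, C6-N5 drops to a double bond and C4-C7 drops to a single bond. At the transition state the labelled atoms bear 0.23 e less charge, signs aside, than at the reactant end of the path. In every 100 steps computed alike whose labelled atoms bear over 0.10 e less charge, signs aside, at the transition state, acetonitrile in the conductor-like model lowers the barrier in 31, raises it in 33 and leaves it about the same in 36: this step belongs to the 36 with about the same barrier; in SMD acetonitrile leaves this step's barrier about the same.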